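`Fc1c(F)c(F)c([C@@H:2]2[CH:1]=[CH:5][CH2:9]2)c(F)c1F>>Fc1c(F)c(F)c(/[CH:2]=[CH:1]/[CH:5]=[CH2:9])c(F)c1F`

`Clc1ccc([C@H:2]2[CH:1]=[CH:5][CH2:9]2)cc1>>Clc1ccc(/[CH:2]=[CH:1]/[CH:5]=[CH2:9])cc1`

Read from left to right, both reactions drawn here are of one class: each is an electrocyclic ring opening of a cyclobutene.

The pentafluorophenyl member and the 4-chlorophenyl member share the same reacting core: each starts from a cyclobutene, a four-membered carbon ring with one double bond and one substituted benzene ring attached. Going round the ring, the atoms run C2, C1, C5, C9. C1 and C5 are the two alkene carbons, C9 is a plain methylene, and C2 carries one hydrogen and the benzene ring. C2 and C9 are joined by the single bond opposite the double bond.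

The reaction breaks C2-C9, and that opens the ring. No bond forms between atoms that were apart. C1-C5 drops to a single bond. C2-C1 rises to a double bond, and C5-C9 rises to a double bond.

The one thing changed is the benzene ring on C2, an atom at one end of the breaking bond. The ring is attached directly to C2 through one of its carbons. In the pentafluorophenyl member, the other five ring carbons each carry a fluorine. In the 4-chlorophenyl member, a single chlorine sits on the ring carbon opposite the point of attachment, and the other four carry hydrogen. The halogens take part in no bond change as drawn.

Each product is an open chain of four carbons, a conjugated diene ending in a methylene at C9. The benzene ring stays on C2, now an alkene carbon, and the double bond there is drawn trans.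

A gap is called only where it is larger than 1.0 kcal/mol; one set of geometries, from the gas phase, serves both media; electronic energy and the level B3LYP-D3(BJ)/def2-SVP apply to every barrier here; the two barriers have the same kind of zero: the reactant at its lowest located minimum.

In the gas phase the barrier is 28.2 kcal/mol for the pentafluorophenyl member and 27.3 kcal/mol for the 4-chlorophenyl member; at 0.9 kcal/mol apart the two are too close to call.

The pentafluorophenyl member comes to a barrier of 28.3 kcal/mol in a conductor-like polarizable continuum model of toluene, the 4-chlorophenyl member to one of 27.2 kcal/mol; the gap is 1.1 kcal/mol, and the lower barrier is the 4-chlorophenyl member's.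

From the gas phase to the conductor-like model of toluene the pentafluorophenyl member's barrier moves by +0.1 kcal/mol and the 4-chlorophenyl member's by -0.1 kcal/mol; the gap, the 4-chlorophenyl member's barrier less the pentafluorophenyl member's, goes from -0.9 kcal/mol to -1.1 kcal/mol: a move of 0.2 kcal/mol.

Among 177 counted pairs that 120 reactions of the class form, the median size of a barrier's move is 0.1 kcal/mol, that of a gap's move 0.1 kcal/mol; 0.2 kcal/mol or less is the move of eight gaps in ten; among the 110 pairs with a called gap in the gas phase the order is the same in the conductor-like model of toluene for 108, the other way round for none and too close to call for 2; this pair is one of those counted.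

Where a further pair of the class comes in, take the gap in the gas phase as the estimate of the gap in the conductor-like model of toluene, usually to within 0.2 kcal/mol; a barrier by itself moves by 0.1 kcal/mol in the median, no further than a gap (0.1 kcal/mol); these numbers are on the change of medium alone, not on how true the continuum model is.

This pair's own move of the gap, 0.2 kcal/mol, lies within the 0.2 kcal/mol that covers eight cases of ten; the order of the two is too close to call in the gas phase and called in the conductor-like model of toluene, with the 4-chlorophenyl member the lower.

How often such an estimate holds was counted on some computed cases of the class; for further cases it may hold less often.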